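The step joins two small molecules: `C=C[N:8]=[N+:1]=[N-:7].C[C:9]#[C:4]c1ccoc1>>C=C[n:8]1[n:1][n:7][c:4](-c2ccoc2)[c:9]1C`. N8, at one end of the three-nitrogen chain, carries a vinyl group, and N7, at the other end, carries no substituent. N1 stands between them. On the other partner, C9 bears a methyl group and C4 bears a furan ring, and C9-C4 is drawn as a triple bond. The step drawn here, read from left to right, is a 1,3-dipolar cycloaddition of an azide to an alkyne. As drawn, N8-C9 forms and N7-C4 forms. The product holds a new five-membered ring of N8, N1, N7, C4 and C9, with the vinyl group still on N8, the methyl group on C9 and the furan ring on C4. At the saddle point the reacting atoms form a ring of five atoms.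

The saddle point and the minima on both sides were optimised at B3LYP-D3(BJ)/def2-SVP in the gas phase, and every other level is a single point on those structures. How high is the barrier at each level? What reaction energy does each level give?

Unless something else is named, an energy here is an electronic energy at B3LYP-D3(BJ)/def2-SVP in the gas phase and a barrier is counted from the separated molecules. For this saddle point the calculation gives a barrier that comes to 15.0 kcal/mol above the separated molecules, in electronic energy at B3LYP-D3(BJ)/def2-SVP in the gas phase. The same functional name with a second basis set comes next, and here the saddle point stands at a barrier that comes to 14.1 kcal/mol above the separated molecules, in electronic energy at B3LYP-D3(BJ)/6-31G(d)//B3LYP-D3(BJ)/def2-SVP in the gas phase. Three further levels share a third basis set, each with a functional of its own. The first of them yields a barrier that comes to 18.7 kcal/mol above the separated molecules, in electronic energy at PBE0-D3(BJ)/def2-TZVP//B3LYP-D3(BJ)/def2-SVP in the gas phase. The second yields a barrier that comes to 24.3 kcal/mol above the separated molecules, in electronic energy at M06-2X/def2-TZVP//B3LYP-D3(BJ)/def2-SVP in the gas phase. The third yields a barrier that comes to 21.5 kcal/mol above the separated molecules, in electronic energy at ωB97M-V/def2-TZVP//B3LYP-D3(BJ)/def2-SVP in the gas phase.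

Now the reaction energies, in the same sequence of levels. Between the two sides of the step the calculation has a reaction energy of -69.4 kcal/mol between the separate, relaxed molecules of the two sides, in electronic energy at B3LYP-D3(BJ)/def2-SVP in the gas phase. The second basis set brings a reaction energy of -71.1 kcal/mol between the separate, relaxed molecules of the two sides, in electronic energy at B3LYP-D3(BJ)/6-31G(d)//B3LYP-D3(BJ)/def2-SVP in the gas phase. The three levels with the shared basis set then bring, in turn, a reaction energy of -72.5 kcal/mol between the separate, relaxed molecules of the two sides, in electronic energy at PBE0-D3(BJ)/def2-TZVP//B3LYP-D3(BJ)/def2-SVP in the gas phase. Next stands a reaction energy of -66.5 kcal/mol between the separate, relaxed molecules of the two sides, in electronic energy at M06-2X/def2-TZVP//B3LYP-D3(BJ)/def2-SVP in the gas phase. The sequence closes with a reaction energy of -70.5 kcal/mol between the separate, relaxed molecules of the two sides, in electronic energy at ωB97M-V/def2-TZVP//B3LYP-D3(BJ)/def2-SVP in the gas phase.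

What separates each barrier from the one at the level of the geometry? The comparison starts with the change of basis set. Going from B3LYP-D3(BJ)/def2-SVP to B3LYP-D3(BJ)/6-31G(d)//B3LYP-D3(BJ)/def2-SVP, in electronic energy in the gas phase, moves the barrier, counted from the separated molecules, by 0.9 kcal/mol: the two values count as about the same. The three remaining levels are taken in the same sequence as before. For the first of them, going from B3LYP-D3(BJ)/def2-SVP to PBE0-D3(BJ)/def2-TZVP//B3LYP-D3(BJ)/def2-SVP, in electronic energy in the gas phase, raises the barrier, counted from the separated molecules, by 3.7 kcal/mol. For the second, going from B3LYP-D3(BJ)/def2-SVP to M06-2X/def2-TZVP//B3LYP-D3(BJ)/def2-SVP, in electronic energy in the gas phase, raises the barrier, counted from the separated molecules, by 9.3 kcal/mol. For the third, going from B3LYP-D3(BJ)/def2-SVP to ωB97M-V/def2-TZVP//B3LYP-D3(BJ)/def2-SVP, in electronic energy in the gas phase, raises the barrier, counted from the separated molecules, by 6.5 kcal/mol.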